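`CC[c:5]1[n:1][n:11][cH:2][n:3][n:9]1.[CH:6]#[CH:10]>>CC[C@@:5]12[N:1]=[N:11][C@@H:2]([N:3]=[N:9]1)[CH:10]=[CH:6]2`

`CC[c:5]1[n:1][n:11][cH:2][n:3][n:9]1.CO[C:10]#[CH:6]>>CC[C@:5]12[N:1]=[N:11][C@H:2]([N:3]=[N:9]1)[C:10](OC)=[CH:6]2`

The pair shown is made of two reactions of a single class: each time, from left to right as drawn, a Diels-Alder reaction of an azine with an alkyne.

The single change between the two structures stands on C10: the hydrogen member carries a hydrogen atom there, the methoxy member a methoxy group, bonded through its oxygen. On the left-hand side of each reaction stand two molecules: a six-membered ring of C5, N1, N11, C2, N3 and N9, with an ethyl group on C5 and a hydrogen atom on C2, and an alkyne whose triple bond joins C6 and C10. The right-hand side of each reaction is one bicyclic molecule with C5 and C2 as its bridgeheads, linked by three bridges of two atoms each: N1-N11, N9-N3 and C6-C10. Its new bonds are C5-C6 and C2-C10, and no pair of bonded atoms is parted in the drawing. C6-C10 is a triple bond on the left-hand side and a double bond on the right-hand side. On the right-hand side, N1-N11 and N9-N3 are double bonds, while C5-N1, C5-N9, N3-C2 and N11-C2 are single bonds. The group that differs sits on an atom whose bonds change: on the left-hand side on the alkyne carbon C10, on the right-hand side on C10 as bonded to C2 and doubly to C6.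

The four numbers rest on the structures optimised at B3LYP-D3(BJ)/def2-SVP; neither the kind of energy nor the medium changes: each number is an electronic reaction energy in the gas phase; one definition serves both members: right-hand side less left-hand side, taken between the separate, relaxed molecules of the two sides; a difference of 1.0 kcal/mol or less is too close to call; above that, the lower reaction energy is the more negative or less positive one. At B3LYP-D3(BJ)/def2-SVP the reaction energy of the hydrogen member is -42.0 kcal/mol and that of the methoxy member -48.3 kcal/mol, so that the methoxy member lies 6.3 kcal/mol lower. For the reaction energy at ωB97M-V/def2-TZVP the calculation returns -40.6 kcal/mol for the hydrogen member and -48.7 kcal/mol for the methoxy member; the two differ by 8.1 kcal/mol, with the methoxy member the lower. Run the methoxy member's reaction forwards and the hydrogen member's backwards, on paper: the energy of that exchange is the methoxy member's reaction energy less the hydrogen member's. Between B3LYP-D3(BJ)/def2-SVP and ωB97M-V/def2-TZVP the shifts in reaction energy are +1.4 kcal/mol for the hydrogen member, -0.4 kcal/mol for the methoxy member; that takes the difference from -6.3 kcal/mol to -8.1 kcal/mol: a change of 1.8 kcal/mol. Within the class (100 counted pairs from 84 reactions), a pair's difference changes by a median of 0.9 kcal/mol, against 1.0 kcal/mol for a reaction energy alone, both as sizes; in eight pairs out of ten the change is 1.2 kcal/mol or less; ranking is possible at B3LYP-D3(BJ)/def2-SVP for 82 pairs: at ωB97M-V/def2-TZVP the ranking comes out the same in 71, opposite in none, too close to call in 11; this pair is one of the pairs counted for the class. Looking ahead to the next pair of this class, take the difference at ωB97M-V/def2-TZVP to be its value at B3LYP-D3(BJ)/def2-SVP: within 1.2 kcal/mol of that value eight times out of ten; the ranking is kept in 71 of 82 ranked pairs; for a single reaction energy the median shift is 1.0 kcal/mol: above a difference's 0.9 kcal/mol, yet under twice that; what is measured is the change of level, not the error of either level. This pair: a change of 1.8 kcal/mol in the difference, outside the 1.2 kcal/mol that covers eight pairs in ten; the ranking is the same both times: the methoxy member lies lower at B3LYP-D3(BJ)/def2-SVP and at ωB97M-V/def2-TZVP.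

How often such an estimate holds was counted on some computed cases of the class; for further cases it may hold less often.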